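Student: When one saddle point can be quoted as several different numbers, what does "the barrier" of this step actually mean?

Tutor: Start from the bonds in `Fc1c(F)c(F)c([N:6]=[N+:7]=[N-:4])c(F)c1F.CO/[CH:3]=[CH:2]/C>>CO[C@@H:3]1[N:6](c2c(F)c(F)c(F)c(F)c2F)[N:7]=[N:4][C@H:2]1C`. Two bonds have to form, N6-C3 and N4-C2. No bond is drawn as breaking outright. N6-N7 drops to a single bond, and C3-C2 drops to a single bond. C3 carries the methoxy group, C2 carries the methyl group, and N6 carries the benzene ring with its five fluorines. The product has a new ring of five atoms: C3, N6, N7, N4 and C2.

The step drawn here, read from left to right, is a 1,3-dipolar cycloaddition of an azide to an alkene.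

So there is one path with one saddle point, and we can ask plain questions about it. How high does that saddle point stand? What happens to the number when we change the kind of energy? What happens when we keep the geometries and change the level of theory?

We need a convention before any number: the setting, unless another is named: electronic energy, ωB97M-V/def2-TZVP//B3LYP-D3(BJ)/def2-SVP, the gas phase, with a barrier measured from the separated molecules. On that footing, the calculation gives a 16.1 kcal/mol barrier in electronic energy above the separated molecules at ωB97M-V/def2-TZVP//B3LYP-D3(BJ)/def2-SVP in the gas phase.

Now walk through the kinds of energy one at a time. With the zero-point term included, the step has a 17.0 kcal/mol barrier in electronic energy with zero-point energy above the separated molecules at ωB97M-V/def2-TZVP//B3LYP-D3(BJ)/def2-SVP in the gas phase. Enthalpy comes next, with a 16.7 kcal/mol barrier in enthalpy above the separated molecules at ωB97M-V/def2-TZVP//B3LYP-D3(BJ)/def2-SVP in the gas phase. Free energy brings a 29.2 kcal/mol barrier in free energy (harmonic, 1 atm) above the separated molecules at ωB97M-V/def2-TZVP//B3LYP-D3(BJ)/def2-SVP in the gas phase. Once the low modes get their own treatment, the same saddle point stands at a 30.6 kcal/mol barrier in free energy (low modes after Grimme, 1 atm) above the separated molecules at ωB97M-V/def2-TZVP//B3LYP-D3(BJ)/def2-SVP in the gas phase. Take one shift on the level that supplied the geometries: going from electronic energy to free energy (low modes after Grimme, 1 atm) at B3LYP-D3(BJ)/def2-SVP in the gas phase raises the barrier, counted from the separated molecules, by 14.5 kcal/mol.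

One choice remains. A standard state is the reference pressure or concentration at which each species is counted when its free energy is stated, and for a dissolved species that reference is a fixed molar concentration. On that footing, the harmonic treatment yields a 27.3 kcal/mol barrier in free energy (harmonic, 1 M) above the separated molecules at ωB97M-V/def2-TZVP//B3LYP-D3(BJ)/def2-SVP in the gas phase. The treatment of the low modes yields a 28.7 kcal/mol barrier in free energy (low modes after Grimme, 1 M) above the separated molecules at ωB97M-V/def2-TZVP//B3LYP-D3(BJ)/def2-SVP in the gas phase.

Now for the level of theory: keeping the structures of the saddle point and of the minima on both sides as B3LYP-D3(BJ)/def2-SVP gave them, the barrier in electronic energy above the separated molecules in the gas phase is 9.5 kcal/mol at B3LYP-D3(BJ)/def2-SVP, 14.8 kcal/mol at M06-2X/6-311+G(d,p), 14.2 kcal/mol at ωB97X-D/6-311+G(d,p) and 16.1 kcal/mol at ωB97M-V/def2-TZVP. Each of the other levels can also be set against the level of the geometries. With B3LYP-D3(BJ)/def2-SVP as the reference, M06-2X/6-311+G(d,p)//B3LYP-D3(BJ)/def2-SVP gives a barrier, counted from the separated molecules, that is 5.3 kcal/mol higher, in electronic energy in the gas phase. In the same way, with B3LYP-D3(BJ)/def2-SVP as the reference, ωB97X-D/6-311+G(d,p)//B3LYP-D3(BJ)/def2-SVP gives a barrier, counted from the separated molecules, that is 4.7 kcal/mol higher, in electronic energy in the gas phase.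

Where does the step lead, then? The path shows a -20.0 kcal/mol reaction energy in electronic energy between the minima at the two ends of the path at B3LYP-D3(BJ)/def2-SVP in the gas phase. The step has a -26.9 kcal/mol reaction energy in electronic energy between the minima at the two ends of the path at ωB97M-V/def2-TZVP//B3LYP-D3(BJ)/def2-SVP in the gas phase.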